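In the reactant `NC(=O)[c:7]1[cH:8][c:6](N)[n:4]o1`, a five-membered isoxazole ring, the carboxamide group sits on C7, the ring carbon bonded to the ring oxygen, and the amino group sits on C6, the ring carbon bonded to N4; C8 stands between C7 and C6 and bears the ring's sole hydrogen, while N4 carries no substituent and is bonded to the ring oxygen. The step is drawn as `NC(=O)[c:7]1o[n:4][c:6](N)[cH:8]1>>NC(=O)[C:7]12O[N:4]1[C:6](N)=[CH:8]2`. The steps classed with this one are steps that start from one molecule, taken from two public data sets and computed anew; they share one pattern of bonds with it: a carbon-nitrogen bond forms, an aromatic carbon-carbon bond becomes a double bond, an aromatic carbon-carbon bond becomes a single bond, an aromatic carbon-nitrogen bond becomes a single bond, an aromatic carbon-oxygen bond becomes a single bond and an aromatic nitrogen-oxygen bond becomes a single bond. Of a structure only the changing bonds, and which of them have an atom in common, decide on membership; 10 non-hydrogen atoms is the largest member's size. C7 and N4 are both bonded to the ring oxygen, and C7-N4 forms as a new bond between them. C7-C8 drops to a single bond. C6-C8 rises to a double bond. C6-N4 drops to a single bond. The product `NC(=O)[C:7]12[CH:8]=[C:6](N)[N:4]1O2` is bicyclic: a three-membered ring of C7, N4 and the ring oxygen shares the new bond with a four-membered ring of C7, C8, C6 and N4. C7 now bears four non-hydrogen neighbours, the carboxamide carbon among them, and N4 is a bridgehead with three ring bonds. Measured from the minimum at the reactant end of the path, the two barriers share one level, B3LYP-D3(BJ)/def2-SVP in the gas phase, which also gave geometries and harmonic frequencies; in this class one molecule passes through the saddle point. A barrier with zero-point energy is the electronic barrier plus the change in the energy that vibrations retain at absolute zero. This step has an electronic barrier of 91.4 kcal/mol; with zero-point energy it stands at 88.2 kcal/mol: a correction of -3.2 kcal/mol. 32 steps counted for the class: a median correction of -3.2 kcal/mol, four in five between -3.6 kcal/mol and -2.5 kcal/mol; this step's correction lies inside that range. An estimate for a further step of the class: its electronic barrier with 3.2 kcal/mol taken off, give or take 0.7 kcal/mol; at least four counted steps in five bear that out. Here: 91.4 kcal/mol less 3.2 kcal/mol leaves 88.2 kcal/mol, against 88.2 kcal/mol computed: 0.0 kcal/mol apart, inside the margin.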